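Start with what the drawing settles: in `C/[N:9]=[CH:3]/[C:8]([N+](=O)[O-])=[C:4](/C)[CH3:7]>>C[NH:9]/[CH:3]=[C:8](/[N+](=O)[O-])[C:4](C)=[CH2:7]`, N9 carries a methyl group and is double-bonded to C3, a carbon with one hydrogen. C3 is joined to C8, which bears the nitro group and is double-bonded to C4. C4 carries two methyl groups, and one of them is C7 with its hydrogen H7. On the right of the arrow, the former H7 is bonded to N9 and C7 is a methylene end. H7-N9 forms and H7-C7 breaks. C7-C4 rises to a double bond, and so does C8-C3. C4-C8 drops to a single bond, and so does C3-N9.

The step drawn here, read from left to right, is a [1,5] sigmatropic shift of hydrogen from a methyl group, cis to the imine carbon and facing the lone pair of nitrogen, to the nitrogen of a 1-azadiene, giving a dienamine.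

What has to be known now? How high is the saddle point, from which point is that height counted, and what becomes of the number when the level of theory changes? Any height needs its terms: barriers are counted from the reactant at its lowest located minimum; unless something else is named they are given in electronic energy, in the gas phase, at ωB97M-V/def2-TZVP//B3LYP-D3(BJ)/def2-SVP.

How high, then, is the saddle point for the passage of H7 from C7 to N9? The calculation gives a 24.5 kcal/mol barrier in electronic energy above the reactant at its lowest located minimum at ωB97M-V/def2-TZVP//B3LYP-D3(BJ)/def2-SVP in the gas phase.

Is there another place to start the count? The path ends on its reactant side in a minimum, and that minimum is a starting point of its own. Counted from there, the step shows a 24.5 kcal/mol barrier in electronic energy above the minimum at the reactant end of the path at ωB97M-V/def2-TZVP//B3LYP-D3(BJ)/def2-SVP in the gas phase.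

What does the height become at other levels on the same geometries? Keeping the structures of the saddle point and of the minima on both sides as B3LYP-D3(BJ)/def2-SVP gave them, the barrier in electronic energy above the reactant at its lowest located minimum in the gas phase is 19.9 kcal/mol at B3LYP-D3(BJ)/def2-SVP, 23.7 kcal/mol at M06-2X/6-311+G(d,p), 23.7 kcal/mol at M06-2X/def2-TZVP, 19.2 kcal/mol at PBE0-D3(BJ)/def2-TZVP and 24.5 kcal/mol at ωB97M-V/def2-TZVP.

Three of these numbers can be set against the level that produced the geometries. Taking them in turn, set against B3LYP-D3(BJ)/def2-SVP, M06-2X/6-311+G(d,p)//B3LYP-D3(BJ)/def2-SVP raises the barrier, counted from the reactant at its lowest located minimum, by 3.8 kcal/mol, both in electronic energy in the gas phase. Next, set against B3LYP-D3(BJ)/def2-SVP, M06-2X/def2-TZVP//B3LYP-D3(BJ)/def2-SVP raises the barrier, counted from the reactant at its lowest located minimum, by 3.8 kcal/mol, both in electronic energy in the gas phase. And for the third, set against B3LYP-D3(BJ)/def2-SVP, PBE0-D3(BJ)/def2-TZVP//B3LYP-D3(BJ)/def2-SVP moves the barrier, counted from the reactant at its lowest located minimum, by 0.7 kcal/mol, which counts as about the same, both in electronic energy in the gas phase.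

One question remains: where does the step lead, once the former H7 is on N9 and the chain carries its new double bonds? The step has a reaction energy in electronic energy between the minima at the two ends of the path at B3LYP-D3(BJ)/def2-SVP in the gas phase that comes to -4.5 kcal/mol. The step has a reaction energy in electronic energy between the minima at the two ends of the path at ωB97M-V/def2-TZVP//B3LYP-D3(BJ)/def2-SVP in the gas phase that comes to -3.4 kcal/mol.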